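`CCC[CH-:6][N+:4](C)(C)[CH2:9][CH3:2]`

Which bonds have to be made and which broken among H2, C2, C6, C9 and N4 in `CCC[CH-:6][N+:4](C)(C)[CH2:9][CH3:2]>>CCC[CH2:6][N:4](C)C.[CH2:9]=[CH2:2]`?

As drawn, from left to right, this step is an alpha',beta elimination of a free ammonium ylide over five centres, the ylide carbon taking the beta hydrogen, giving an alkene and a tertiary amine.

One bond is new on the product side: H2-C6. Two are gone: H2-C2 and C9-N4. C2-C9 rises to a double bond.

What is the reactant? It is an overall neutral ylide. N4 bears a formal positive charge and four carbon substituents: two methyl groups, an ethyl group and C6. C6 bears the formal negative charge, one hydrogen and a propyl chain. In the ethyl group, C9 is the methylene end, bonded to N4, and C2 is the methyl end, with H2 among its three hydrogens.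

What stands on the product side? There are two separate molecules. The amine is butyldimethylamine, with a neutral N4 bearing two methyl groups and a butyl chain; C6 is the methylene of that chain bonded to N4, and H2 is one of its two hydrogens. The alkene is ethene, with C9 and C2 as its two carbons.

A reaction energy is the difference between the separate, relaxed molecules of the two sides; one set of geometries, optimised at B3LYP-D3(BJ)/def2-SVP, serves both levels; the energies are electronic, in the gas phase.

For this step the calculation gives a reaction energy of -47.2 kcal/mol at B3LYP/def2-SVP and of -39.7 kcal/mol at B3LYP-D3(BJ)/def2-SVP: a shift of +7.5 kcal/mol.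

For this class (34 counted steps), shifts run from +6.8 kcal/mol to +7.9 kcal/mol in eight cases of ten, with a median of +7.7 kcal/mol; this step is among those counted and lies inside that span.

On a further step of the class, the reaction energy at B3LYP-D3(BJ)/def2-SVP is estimated as the one at B3LYP/def2-SVP plus 7.7 kcal/mol; the margin is 0.9 kcal/mol (how far the span above reaches from its median); the margin tells how well the one level can stand in for the other in this class, not how accurate either is.

This step by the rule: -47.2 kcal/mol plus 7.7 kcal/mol comes to -39.5 kcal/mol; the value computed at B3LYP-D3(BJ)/def2-SVP is -39.7 kcal/mol; 0.2 kcal/mol apart, inside the margin.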